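What can be trusted before any energy is known? Only the drawing: `C[N:5](C[C@@]1(ON2[C@@H](C1)c1c(Cc3ccccc23)cccc1)C)C.C[CH2:6][Br:2]>>C[N+:5](C)([CH2:6]C)C[C@]1(C)ON2c3ccccc3Cc3ccccc3[C@@H]2C1.[Br-:2]` In the substrate, N5 carries two methyl groups and a methylene group. That methylene group joins N5 to a ring carbon that bears a methyl group and is bonded to the ring oxygen, and this oxygen is bonded in turn to a second, ring nitrogen. In the bromoethane, C6 carries two hydrogens, a methyl group and Br2. Between the two sides, N5-C6 forms and C6-Br2 breaks. In the product N5 bears a formal positive charge, and bromide stands beside it as an anion.

In kind, the step is an SN2 attack on an alkyl halide by a tertiary amine.

How high is the barrier of this step? Before that question has an answer, two others need one: which kind of energy is meant, and where does the count begin? As a convention, energies are gas-phase electronic energy, counted from the isolated molecules, unless noted. Both energies and geometries were produced by OrbMol v2, which is a neural network potential.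

On that convention, the step has a barrier of 20.6 kcal/mol, in electronic energy, above the separated molecules. What becomes of this number once vibrations and the standard state enter? One further definition has to be known here. In the treatment of low modes after Grimme, each vibration's entropy lies between that of a harmonic oscillator and that of a free rotor, the softer the vibration the closer to the rotor, while zero-point energy and enthalpy stay harmonic. Free energy (1 atm, 298 K, Grimme's treatment of low modes) in place of electronic energy lifts the barrier from the isolated molecules by 14.9 kcal/mol. The saddle point then carries a barrier of 35.5 kcal/mol, in free energy, above the isolated molecules. The path was traced from one starting conformer.

Is the separated pair the only place to count from? Two partners offer a second zero, the minimum that they form with each other. The same saddle point also carries a barrier of 27.9 kcal/mol, in electronic energy, above the two partners' complex. The electronic barrier is 7.3 kcal/mol higher from the complex of both partners than from the isolated molecules. Its counterpart is a barrier of 29.8 kcal/mol, in free energy, above the complex of the two partners. The potential was fitted to ωB97M-V with def2-TZVPD.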